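`COC(=O)C[C:8](=[O:6])[CH2:2][Si:9](C)(C)C`

What sits at the reacting atoms? C8 carries the carbonyl oxygen O6 and two methylene neighbours: C2, which bears the trimethylsilyl group through Si9, and a second methylene that leads on to the methyl ester. The reaction as drawn is `COC(=O)C[C:8](=[O:6])[CH2:2][Si:9](C)(C)C>>COC(=O)C[C:8]([O:6][Si:9](C)(C)C)=[CH2:2]`. As drawn, from left to right, this step is a 1,3-shift of a silyl group from carbon to oxygen. In the product, the new bond Si9-O6 forms, Si9-C2 breaks, C2-C8 rises to a double bond and C8-O6 drops to a single bond.

What should this cost? The forecaster pictured silicon bridging C2 and O6 in a tight arrangement. The forecaster reasoned that the carbon-silicon bond would resist stretching. It argued that silicon would expand its coordination and that the incipient silicon-oxygen contact would ease the saddle point. It expected a barrier that thermal chemistry could still reach.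

And where should the step end? The forecaster judged that the new silicon-oxygen bond would be a large gain and that trading the carbonyl double bond for a carbon-carbon one would be a comparable loss. It concluded that the strong silicon-oxygen bond and a destabilised reactant would tip the balance toward the product. The step should then run downhill.

Before any number, what exactly is being counted? Unless something else is named, an energy here is an electronic energy at ωB97M-V/def2-TZVP on geometries from B3LYP-D3(BJ)/def2-SVP in the gas phase, and a barrier is counted from the reactant at its lowest located minimum. How high is the saddle point, then? The calculation finds a barrier of 32.5 kcal/mol in electronic energy above the reactant at its lowest located minimum at ωB97M-V/def2-TZVP//B3LYP-D3(BJ)/def2-SVP in the gas phase. The blind forecast of 30.0 kcal/mol for the barrier in electronic energy above the reactant at its lowest located minimum at ωB97M-V/def2-TZVP//B3LYP-D3(BJ)/def2-SVP in the gas phase was 2.5 kcal/mol too low.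

Is a bare electronic height the whole answer? Next to it stands a barrier of 31.2 kcal/mol in electronic energy with zero-point energy above the reactant at its lowest located minimum at ωB97M-V/def2-TZVP//B3LYP-D3(BJ)/def2-SVP in the gas phase. Enthalpy comes with a barrier of 31.0 kcal/mol in enthalpy above the reactant at its lowest located minimum at ωB97M-V/def2-TZVP//B3LYP-D3(BJ)/def2-SVP in the gas phase. For free energy, the first entry is a barrier of 30.9 kcal/mol in free energy (harmonic, 1 atm) above the reactant at its lowest located minimum at ωB97M-V/def2-TZVP//B3LYP-D3(BJ)/def2-SVP in the gas phase. The treatment of the low modes has to be asked about too, and it brings a barrier of 31.2 kcal/mol in free energy (low modes after Grimme, 1 atm) above the reactant at its lowest located minimum at ωB97M-V/def2-TZVP//B3LYP-D3(BJ)/def2-SVP in the gas phase.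

One convention remains to be checked. A standard state names the reference concentration or pressure to which every dissolved species is referred when its free energy is quoted. On that footing the harmonic treatment gives a barrier of 30.9 kcal/mol in free energy (harmonic, 1 M) above the reactant at its lowest located minimum at ωB97M-V/def2-TZVP//B3LYP-D3(BJ)/def2-SVP in the gas phase. The Grimme treatment gives a barrier of 31.2 kcal/mol in free energy (low modes after Grimme, 1 M) above the reactant at its lowest located minimum at ωB97M-V/def2-TZVP//B3LYP-D3(BJ)/def2-SVP in the gas phase.

From where is the climb counted? The path itself starts at a minimum of its own, and from there the count is a barrier of 32.2 kcal/mol in electronic energy above the minimum at the reactant end of the path at ωB97M-V/def2-TZVP//B3LYP-D3(BJ)/def2-SVP in the gas phase.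

Where does the step lead? The path ends on a -10.3 kcal/mol reaction energy in electronic energy between the minima at the two ends of the path at ωB97M-V/def2-TZVP//B3LYP-D3(BJ)/def2-SVP in the gas phase. The path also carries a -8.2 kcal/mol reaction energy in electronic energy between the minima at the two ends of the path at B3LYP-D3(BJ)/def2-SVP in the gas phase. The two sides show a -10.0 kcal/mol reaction energy in electronic energy between the separate, relaxed molecules of the two sides at ωB97M-V/def2-TZVP//B3LYP-D3(BJ)/def2-SVP in the gas phase. The blind forecast of -12.0 kcal/mol for the reaction energy in electronic energy between the separate, relaxed molecules of the two sides at ωB97M-V/def2-TZVP//B3LYP-D3(BJ)/def2-SVP in the gas phase was 2.0 kcal/mol too low, which counts as a hit.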